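`CC(=O)OC[CH2:2][C:8](=O)[N:1]=[N+:4]=[N-:6]`

Bonds. That is where I begin. C2-N1 forms. C2-C8 breaks. N1-N4 breaks. C8-N1 rises to a double bond. N4 and N6 leave as a nitrogen molecule, with a triple bond between them.

I check this against the drawing. The reactant is `CC(=O)OC[CH2:2][C:8](=O)[N:1]=[N+:4]=[N-:6]`. C2 holds C8 there, and C8 holds N1. In the product `CC(=O)OC[CH2:2][N:1]=[C:8]=O`, C2 holds N1 instead, and C8 keeps its oxygen. The other product is `N#N`. The ester group at the other end of the chain stands outside all of this.

One saddle point connects these two sides. Its geometry and those of the minima on both sides were optimised at B3LYP-D3(BJ)/def2-SVP. Every other level is a single point on those geometries.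

I now have three questions. How high is this saddle point at each level? Which way does each change of level shift the barrier, and by how much? What is the reaction energy at each level?

I need a convention before any number. Energies are given in electronic energy at B3LYP-D3(BJ)/def2-SVP in the gas phase, unless something else is named, and a barrier is counted from the reactant at its lowest located minimum.

Shifts come next. I take the levels one functional after another, starting with the one that shares its name with the geometry's level. Starting there, going from B3LYP-D3(BJ)/def2-SVP to B3LYP/6-31G(d)//B3LYP-D3(BJ)/def2-SVP, in electronic energy in the gas phase, lowers the barrier, counted from the reactant at its lowest located minimum, by 4.5 kcal/mol. I move on to the second functional, and going from B3LYP-D3(BJ)/def2-SVP to M06-2X/def2-TZVP//B3LYP-D3(BJ)/def2-SVP, in electronic energy in the gas phase, lowers the barrier, counted from the reactant at its lowest located minimum, by 4.3 kcal/mol. I finish the list with the third, and going from B3LYP-D3(BJ)/def2-SVP to ωB97M-V/def2-TZVP//B3LYP-D3(BJ)/def2-SVP, in electronic energy in the gas phase, lowers the barrier, counted from the reactant at its lowest located minimum, by 8.1 kcal/mol.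

Now I want the barriers themselves, in the same order of levels. On the geometries optimised at B3LYP-D3(BJ)/def2-SVP, the saddle point's and those of the minima on both sides, the barrier in electronic energy above the reactant at its lowest located minimum in the gas phase comes to 36.1 kcal/mol at B3LYP-D3(BJ)/def2-SVP, 31.6 kcal/mol at B3LYP/6-31G(d), 31.8 kcal/mol at M06-2X/def2-TZVP and 28.1 kcal/mol at ωB97M-V/def2-TZVP.

That settles the saddle point. I turn to the two ends of the reaction, with the reactant on one side and the two products on the other.

I begin with the geometry's own level, and I write down a -44.5 kcal/mol reaction energy in electronic energy between the separate, relaxed molecules of the two sides at B3LYP-D3(BJ)/def2-SVP in the gas phase. Next I note a -48.0 kcal/mol reaction energy in electronic energy between the separate, relaxed molecules of the two sides at B3LYP/6-31G(d)//B3LYP-D3(BJ)/def2-SVP in the gas phase. The third entry is a -53.1 kcal/mol reaction energy in electronic energy between the separate, relaxed molecules of the two sides at M06-2X/def2-TZVP//B3LYP-D3(BJ)/def2-SVP in the gas phase. My list closes with a -53.3 kcal/mol reaction energy in electronic energy between the separate, relaxed molecules of the two sides at ωB97M-V/def2-TZVP//B3LYP-D3(BJ)/def2-SVP in the gas phase.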